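In `CC[O:4][CH2:2][CH2:6]C>>CC[O+:4]=[CH-:2].C[CH3:6]` the bond to be made is C6-H2 and the bonds to be broken are C2-H2 and C6-C2. The steps of one class all share one pattern of changing bonds between the same elements; in this step a carbon-hydrogen bond forms, a carbon-carbon bond breaks, a carbon-hydrogen bond breaks and a carbon-oxygen single bond becomes a double bond; the members are steps that start from one molecule, taken from two public data sets and computed anew. In the steps of one class the same bonds change and the same ones share an atom; the members have at most 10 non-hydrogen atoms. The reactant `C[CH2:6][CH2:2][O:4]CC` is ethyl propyl ether, a neutral open chain. O4 carries the ethyl group on one side and the propyl chain on the other, joined to that chain through C2. C2 is a methylene carbon: its four neighbours are O4, C6, H2 and a second hydrogen. C6 is the next methylene carbon along the chain, with C2, two hydrogens and the terminal methyl group around it. H2 starts on C2, and the carbon that receives it is the neighbour of C2 in the chain. C2-O4 rises to a double bond, which puts C2 in three of the four changing bonds. At the saddle point three of the four named atoms form a ring, and the fourth lies outside it. One molecule gives two products. The first, `C[CH3:6]`, is ethane, with the former H2 now on C6. In the second, `[CH-:2]=[O+:4]CC`, C2 bears one hydrogen and a formal negative charge, and O4 bears a formal positive charge. B3LYP-D3(BJ)/def2-SVP for energies, geometries and harmonic frequencies alike, an ideal gas at 298.15 K and 1 atm; in this class one molecule passes through the saddle point, and barriers count from the minimum at the reactant end of the path. From electronic to Gibbs free energy a barrier adds three changes: zero-point energy, thermal enthalpy, and entropy times minus the temperature. This step's barrier is 81.9 kcal/mol in electronic energy and 75.9 kcal/mol in free energy: a correction of -6.0 kcal/mol. A lone molecule gives up neither its translation nor much of its rotation on the way up, so the entropy term stays small: -1.5 kcal/mol. 199 steps counted for the class: a median correction of -4.2 kcal/mol, four in five between -6.1 kcal/mol and -3.2 kcal/mol; this step's correction lies inside that range. To estimate a further step of this class, take 4.2 kcal/mol off its electronic barrier and expect to be within 1.9 kcal/mol, as for at least four in five counted steps. For this step the median correction gives 77.7 kcal/mol, the computed barrier 75.9 kcal/mol: a gap of 1.8 kcal/mol, inside the margin.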